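Question: how high is the barrier when the azide `[N-:1]=[N+:2]=[N:7]c1c(F)c(F)c(F)c(F)c1F` adds to the alkene `[CH2:4]=[C:5](C)[N+](=O)[O-]`, and which number is meant by that barrier?

In the azide, N7 carries the pentafluorophenyl ring, and N1 is the free end of the chain N7, N2, N1. In the alkene, C5 carries a methyl group and the nitro group, while C4 is a bare methylene end. N1-C4 and N7-C5 are the new bonds, and they close a five-membered ring. C5-C4 and N7-N2 each drop to a single bond.

The forecaster reasoned that the azide must bend and the alkene must pyramidalize on the way up. It expected the nitro group to lower that cost somewhat. It also expected the two substituents on C5 and the fluorinated ring to raise the barrier modestly. For the overall change, the forecaster reasoned that two new sigma bonds for two lost pi bonds should release much energy. It expected the lost conjugation of the nitro group and the quaternary centre at C5 to trim that gain.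

To put numbers on the step: the level is ωB97M-V/def2-TZVP//B3LYP-D3(BJ)/def2-SVP in the gas phase and the energies are given in electronic energy, unless something else is named; a barrier is counted from the separated molecules. From the separated molecules, the calculation finds a barrier of 15.2 kcal/mol in electronic energy above the separated molecules at ωB97M-V/def2-TZVP//B3LYP-D3(BJ)/def2-SVP in the gas phase. The blind forecast of 18.0 kcal/mol for the barrier in electronic energy above the separated molecules at ωB97M-V/def2-TZVP//B3LYP-D3(BJ)/def2-SVP in the gas phase came out 2.8 kcal/mol too high. For the product end, the computed result is a reaction energy in electronic energy between the separate, relaxed molecules of the two sides at ωB97M-V/def2-TZVP//B3LYP-D3(BJ)/def2-SVP in the gas phase that comes to -31.2 kcal/mol. The blind forecast of -32.0 kcal/mol for the reaction energy in electronic energy between the separate, relaxed molecules of the two sides at ωB97M-V/def2-TZVP//B3LYP-D3(BJ)/def2-SVP in the gas phase came out 0.8 kcal/mol too low, which counts as a hit.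

Now the kind of energy changes, with the same saddle point and the same zero. Zero-point energy brings us to a barrier of 16.5 kcal/mol in electronic energy with zero-point energy above the separated molecules at ωB97M-V/def2-TZVP//B3LYP-D3(BJ)/def2-SVP in the gas phase. Enthalpy gives a barrier of 15.9 kcal/mol in enthalpy above the separated molecules at ωB97M-V/def2-TZVP//B3LYP-D3(BJ)/def2-SVP in the gas phase. Next comes a barrier of 30.6 kcal/mol in free energy (harmonic, 1 atm) above the separated molecules at ωB97M-V/def2-TZVP//B3LYP-D3(BJ)/def2-SVP in the gas phase.

The treatment of low modes after Grimme places each vibration's entropy between that of a harmonic oscillator and that of a free rotor, closer to the rotor the softer the vibration, while zero-point energy and enthalpy stay harmonic. This treatment yields a barrier of 31.2 kcal/mol in free energy (low modes after Grimme, 1 atm) above the separated molecules at ωB97M-V/def2-TZVP//B3LYP-D3(BJ)/def2-SVP in the gas phase.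

A change of standard state gives a barrier of 28.7 kcal/mol in free energy (harmonic, 1 M) above the separated molecules at ωB97M-V/def2-TZVP//B3LYP-D3(BJ)/def2-SVP in the gas phase, and with the low modes treated as above the result is a barrier of 29.3 kcal/mol in free energy (low modes after Grimme, 1 M) above the separated molecules at ωB97M-V/def2-TZVP//B3LYP-D3(BJ)/def2-SVP in the gas phase.

Now the starting point of the count changes. The saddle point then stands at a barrier of 23.1 kcal/mol in electronic energy above the complex of the two partners at ωB97M-V/def2-TZVP//B3LYP-D3(BJ)/def2-SVP in the gas phase. Beside it stands a barrier of 25.9 kcal/mol in free energy (harmonic, 1 M) above the complex of the two partners at ωB97M-V/def2-TZVP//B3LYP-D3(BJ)/def2-SVP in the gas phase.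

The two zeros can also be compared at the level of the geometry. Counted from the complex of the two partners the barrier in electronic energy at B3LYP-D3(BJ)/def2-SVP in the gas phase is 10.8 kcal/mol higher than counted from the separated molecules. One caution: in a basis of this size each partner borrows the other's basis functions once the two are close, which lowers the complex and the transition state by a few kcal/mol against the separated molecules (basis-set superposition).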